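Question: which bonds must be made and broken in `[CH2:4]=[NH+:1][CH2-:5].COB(OC)[C:6]#[CH:9]>>COB(OC)[C:6]1=[CH:9][CH2:4][NH:1][CH2:5]1`, what is each molecule on the two sides, and where does this step stand in its class?

As drawn, from left to right, this step is a 1,3-dipolar cycloaddition of an azomethine ylide to an alkyne.

Two bonds have to be made, C4-C9 and C5-C6, and no link between two atoms is gone outright on the product side. C4-N1 drops to a single bond, and the triple bond C6-C9 drops to a double bond. The first reactant is an open chain of three heavy atoms, C4, N1 and C5. C4 is a methylene end joined to N1 by a double bond. N1 carries one hydrogen and the positive formal charge. C5 carries two hydrogens and the negative formal charge, and a single bond joins it to N1. The second reactant is a terminal alkyne: C9 carries one hydrogen, and C6 carries a boron atom with two methoxy groups on it. The product is an uncharged five-membered ring that runs N1, C4, C9, C6, C5 and back to N1. In this ring C4 and C5 are methylene groups, each bonded to N1, and N1 bears no formal charge.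

Both levels are run on one set of geometries, from B3LYP-D3(BJ)/def2-SVP; each reaction energy is taken between the separate, relaxed molecules of the two sides; all energies are electronic energies in the gas phase.

This step's reaction energy is -78.3 kcal/mol at M06-2X/def2-TZVP and -81.8 kcal/mol at ωB97M-V/def2-TZVP: a shift of -3.5 kcal/mol.

For this class (482 counted steps), the shift has its median at -5.5 kcal/mol; -6.7 kcal/mol to -4.3 kcal/mol holds eight of ten; among those counted, this step lies over that span.

With a further step of this class in hand, the reaction energy at ωB97M-V/def2-TZVP is estimated as the one at M06-2X/def2-TZVP less 5.5 kcal/mol, with a margin of 1.2 kcal/mol (how far that span reaches from its median); such a margin covers the move from one level to the other and says nothing of the error left at the second.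

This step by the rule: -78.3 kcal/mol less 5.5 kcal/mol comes to -83.8 kcal/mol, where ωB97M-V/def2-TZVP gives -81.8 kcal/mol; the two values lie 2.0 kcal/mol apart, outside the margin.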